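`C[C:9](=[O:3])[CH-:8][N+:4]#[C:2]C1OCCO1>>C[c:9]1[o:3][c:2](C2OCCO2)[n:4][cH:8]1`

`C[C:9](=[O:3])[CH-:8][N+:4]#[C:2]c1ccccn1>>C[c:9]1[o:3][c:2](-c2ccccn2)[n:4][cH:8]1`

The two reactions drawn here belong to one class: read from left to right, each is a ring closure of a C-acyl nitrile ylide to an oxazole.

A single group separates the two structures: the group on C2, a 1,3-dioxolan-2-yl ring in the 1,3-dioxolan-2-yl member and a pyridine ring in the 2-pyridyl member. The rest of the two reactants is identical. In each, a methyl group stands on the carbonyl carbon C9, which has a double bond to O3 and a single bond to C8. C8 carries one hydrogen and a formal negative charge and is bonded to N4, which carries a formal positive charge and is joined to C2 by a triple bond. In both members the chain closes through O3: the new bond C2-O3 forms, and no bond breaks. C9-O3 drops to a single bond, C8-C9 rises to a double bond, and C2-N4 is drawn as a double bond in the product. The changed group stands directly on C2, an atom of the new bond. It is attached through a ring carbon in both members; in the 2-pyridyl member that carbon is next to the pyridine nitrogen. Each product is an oxazole, with a five-membered ring. Around that ring run O3, C2, N4, C8 and C9, with the methyl group on C9 and the varied group still on C2.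

No structure is optimised anew for either level: the geometries are those of B3LYP-D3(BJ)/def2-SVP; all barriers here are electronic energies in the gas phase; no lower barrier is named where the two lie within 1.0 kcal/mol; the zero of both barriers is the reactant at its lowest located minimum.

At B3LYP-D3(BJ)/def2-SVP, the 1,3-dioxolan-2-yl member has a barrier of 2.4 kcal/mol and the 2-pyridyl member one of 1.1 kcal/mol; the 2-pyridyl member's is the lower by 1.3 kcal/mol.

For the 1,3-dioxolan-2-yl member the barrier at ωB97M-V/def2-TZVP is 1.6 kcal/mol, for the 2-pyridyl member it is 0.6 kcal/mol; the gap, 1.0 kcal/mol, is too close to call.

Going from B3LYP-D3(BJ)/def2-SVP to ωB97M-V/def2-TZVP, the barrier of the 1,3-dioxolan-2-yl member moves by -0.8 kcal/mol, that of the 2-pyridyl member by -0.5 kcal/mol; the gap between the two, counted as the 2-pyridyl member's barrier less the 1,3-dioxolan-2-yl member's, changes from -1.3 kcal/mol to -1.0 kcal/mol, by 0.3 kcal/mol.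

With 38 pairs of 39 reactions of this class counted, the median size of a barrier's move is 0.8 kcal/mol, that of a gap's move 0.7 kcal/mol; 1.1 kcal/mol or less is the move of eight gaps in ten; 22 of the pairs have a gap that is called at B3LYP-D3(BJ)/def2-SVP: at ωB97M-V/def2-TZVP the order is kept in 11 of these, turned round in none and too close to call in 11; the count takes in this pair too.

Should a further pair of this class come up, the gap at B3LYP-D3(BJ)/def2-SVP stands for the gap at ωB97M-V/def2-TZVP, give or take 1.1 kcal/mol in eight cases of ten; the barriers themselves move somewhat further: 0.8 kcal/mol in the median against 0.7 kcal/mol, less than twice as far; the 1.1 kcal/mol comes from the spread of the gaps' moves and says nothing of the error of either level.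

This pair's own move of the gap, 0.3 kcal/mol, lies within the 1.1 kcal/mol that covers eight cases of ten; the order of the two is called at B3LYP-D3(BJ)/def2-SVP and too close to call at ωB97M-V/def2-TZVP.

How often such an estimate holds was counted on some computed cases of the class; for further cases it may hold less often.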